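How can one saddle point have several barriers, and which of them is the real one?

Let us take a single step and read its structures, `Brc1[c:5]([O-:2])c(F)cc(/C=C2\C(=O)Nc3ccc(cc23)C(=O)c2occc2)c1.C[CH2:3][Br:6]>>c1(ccco1)C(=O)c1ccc2NC(/C(=C\c3cc([c:5]([O:2][CH2:3]C)c(F)c3)Br)c2c1)=O.[Br-:6]`. In the substrate, O2 carries the negative charge and sits on the ring carbon C5, whose two ring neighbours bear a fluorine and a bromine. In the bromoethane, C3 is a methylene carbon that bears a methyl group and Br6. In the product O2-C3 is a new bond, C3-Br6 is lost, and Br6 stands as bromide.

What happens here is a displacement of halide from an alkyl halide by an aryloxide.

Three questions are open. How high is the saddle point? What becomes of that height when the kind of energy changes? And what happens when the zero of the count moves?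

Take the height, and fix the convention with it: gas-phase electronic energy is meant, counted from the isolated molecules, except where stated. OrbMol v2 (a neural network potential) produced geometries and energies. On this convention the step has a barrier of 14.1 kcal/mol above the separated molecules, in electronic energy. The path was traced from one starting conformer.

Now the kind of energy. The treatment of low modes after Grimme gives each vibration an entropy between that of a harmonic oscillator and that of a free rotor, closer to the rotor the softer the vibration, while zero-point energy and enthalpy stay harmonic. With that treatment the same saddle point carries a barrier of 27.0 kcal/mol above the separate molecules, in free energy (low modes after Grimme, 298 K, 1 atm). On the scale of free energy, the barrier from the isolated molecules is 12.9 kcal/mol above its value in electronic energy.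

Now the zero. Two partners offer two zeros: the molecules apart, or the two molecules held together as a pair. What does the pair give? The same saddle point carries a barrier of 23.2 kcal/mol above the complex of the two partners, in electronic energy. Counting from the two partners' complex instead of the separate molecules puts 9.1 kcal/mol on the electronic barrier. The last of the four numbers for this one saddle point is a barrier of 24.1 kcal/mol above the complex of the two partners, in free energy. The potential approximates ωB97M-V/def2-TZVPD.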